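Notes to self on this radical step. The forecaster had the structures, the bonds that change, the level and the medium, and it had no number from the calculation. The reaction as drawn: `c1ccc([C@@H](Cl)[C@@]2(C[C:2](C(O2)=O)=[CH2:7])c2ccccc2)cc1.C[N:6]([CH2:8])C>>c1cc([C@H]([C@@]2(C[C:2]([CH2:7][CH2:8][N:6](C)C)C(O2)=O)c2ccccc2)Cl)ccc1`. The drawing shows an attack of a carbon radical at the methylene end of an alkene that bears a carbonyl group.

Reading the drawing: C2 sits in the ring, joined to the carbonyl carbon, and carries the exocyclic methylene C7. C8 is the radical carbon, bonded to N6, and N6 carries two methyl groups. C7-C8 forms and C7-C2 becomes a single bond. In the product as drawn, the unpaired electron sits on C2.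

The forecaster reasoned that the lone pair on N6 would make the radical at C8 strongly nucleophilic. It expected a good match between that radical and the low-lying acceptor orbital of the conjugated alkene. It also expected polar charge transfer from the amine fragment to the ring ester to stabilise the transition state. The bare methylene at C7 was thought to be open to attack. The forecaster judged the step strongly exothermic, so the transition state should be early and the forming bond long. The forecaster assumed that attraction between the bound partners would add to the barrier. From all this it guessed one value for the barrier and one for C7-C8 in the transition state.

Now the energies. Gas-phase electronic energy is meant, counted from the partners' complex. The energies and coordinates stem from OrbMol v2, a neural network potential. The calculation finds a barrier of 1.1 kcal/mol. The blind forecast of 5.0 kcal/mol for the barrier ended up 3.9 kcal/mol too high. This step carries a reaction energy of -23.5 kcal/mol from start to end of the path. The barrier starts from one arrangement and conformer of the partners, and a lower one may exist.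

Next, the geometry around the reacting carbons. On one side stand C7-C2 measuring 1.32 Å in the path's first minimum and N6-C8 measuring 1.38 Å at the start of the path. On the other stand C7-C2 measuring 1.47 Å at the path's product end, N6-C8 measuring 1.44 Å at the product end and C7-C8 measuring 1.55 Å in the path's last minimum. Then come C7-C2 measuring 1.35 Å at the transition state and N6-C8 measuring 1.36 Å at the saddle. The new bond shows C7-C8 of length 2.49 Å at the transition state. The guess of 2.40 Å for C7-C8 lay 0.09 Å too short. The potential mimics ωB97M-V/def2-TZVPD.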